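Start with the two molecules as drawn. The nitrone `C/[CH:2]=[N+:3](/C)[O-:1]` holds a three-atom unit, O1, N3 and C2. O1 carries the formal negative charge. N3 carries the formal positive charge and a methyl group. C2, joined to N3 by a double bond, carries a methyl group and one hydrogen. The alkene `CC[CH:6]=[C:4](C)C` has its double bond between C6 and C4. C6 bears an ethyl group and one hydrogen, while C4 bears two methyl groups and no hydrogen. The two ends of the double bond are unlike, and so are the two ends of the three-atom unit.

In how many ways can these two molecules join? There are two ways of laying one unit onto the other. In one, C2-C4 and O1-C6 form, which puts the ethyl-bearing carbon at oxygen: `C/[CH:2]=[N+:3](/C)[O-:1].CC[CH:6]=[C:4](C)C>>CC[C@H:6]1[O:1][N:3](C)[C@H:2](C)[C:4]1(C)C`. In the other, C2-C6 and O1-C4 form, which puts the ethyl-bearing carbon at carbon: `C/[CH:2]=[N+:3](/C)[O-:1].CC[CH:6]=[C:4](C)C>>CC[C@@H:6]1[C@H:2](C)[N:3](C)[O:1][C:4]1(C)C`. Either way the product holds a saturated five-membered ring of O1, N3, C2, C4 and C6, and both C4-C6 and C2-N3 drop to single bonds. Each way of joining then comes as an endo and an exo path, named with the ethyl group as reference. The two products of one way of joining differ in the configuration at C2. At carbon, the exo path gives `CC[C@@H]1[C@H](C)N(C)OC1(C)C` and the endo path gives `CC[C@@H]1[C@@H](C)N(C)OC1(C)C`. At oxygen, the endo path gives `CC[C@H]1ON(C)[C@H](C)C1(C)C` and the exo path gives `CC[C@H]1ON(C)[C@@H](C)C1(C)C`.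

What should sort these four paths? The forecaster reasoned that small oxygen would prefer the more substituted carbon C4. It thought that C4 would also tolerate a partial positive charge best. The forecaster judged that C2 would be far better off bonding to C6 than to C4. From the structures one would expect the two paths with the ethyl-bearing carbon at carbon to have the lower barriers, and the two paths with it at oxygen should have the higher ones. Within each pair the exo path should sit a little below the endo path. The forecaster thought that the endo ethyl-bearing carbon at oxygen path would be the worst of all.

The setting, unless another is named: electronic energy, ωB97M-V/def2-TZVP//B3LYP-D3(BJ)/def2-SVP, the gas phase, with a barrier measured from the separated molecules. On the order of the four barriers, the blind forecast that the barriers would rise in the order the exo ethyl-bearing carbon at carbon path, the endo ethyl-bearing carbon at carbon path, the exo ethyl-bearing carbon at oxygen path and the endo ethyl-bearing carbon at oxygen path does not hold: in rising order of the barrier in electronic energy above the separated molecules at ωB97M-V/def2-TZVP//B3LYP-D3(BJ)/def2-SVP in the gas phase: the endo ethyl-bearing carbon at carbon path, 17.1 kcal/mol; the exo ethyl-bearing carbon at carbon path, 18.2 kcal/mol; the exo ethyl-bearing carbon at oxygen path, 19.4 kcal/mol; the endo ethyl-bearing carbon at oxygen path, 22.2 kcal/mol.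

The two paths with the ethyl-bearing carbon at carbon make the same bonds, C2-C6 and O1-C4, and the configuration at C2 is what separates them. The barrier in electronic energy above the separated molecules at ωB97M-V/def2-TZVP//B3LYP-D3(BJ)/def2-SVP in the gas phase of the endo ethyl-bearing carbon at carbon path lies 1.1 kcal/mol below that of the exo ethyl-bearing carbon at carbon path. The endo ethyl-bearing carbon at carbon path is favoured over the exo ethyl-bearing carbon at carbon path, of the paths computed.

Now the two paths with the ethyl-bearing carbon at oxygen, each set against the endo ethyl-bearing carbon at carbon path. The barrier in electronic energy above the separated molecules at ωB97M-V/def2-TZVP//B3LYP-D3(BJ)/def2-SVP in the gas phase of the exo ethyl-bearing carbon at oxygen path lies 2.3 kcal/mol above that of the endo ethyl-bearing carbon at carbon path. The barrier in electronic energy above the separated molecules at ωB97M-V/def2-TZVP//B3LYP-D3(BJ)/def2-SVP in the gas phase of the endo ethyl-bearing carbon at oxygen path lies 5.1 kcal/mol above that of the endo ethyl-bearing carbon at carbon path.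

How far have the new bonds come when the transition state is reached? The bond orders are of Wiberg's kind, in the IAO basis and the charges are IAO charges, at B3LYP-D3(BJ)/def2-SVP. The transition state is early in all four paths.

Take the endo ethyl-bearing carbon at oxygen path, with C2-C4 and O1-C6 in play. C2-C4 has made 40% of its change in bond order at the transition state of the endo ethyl-bearing carbon at oxygen path, and O1-C6 has made 38% of its change in bond order. At the transition state of the endo ethyl-bearing carbon at oxygen path, C2-C4 and O1-C6 are about equally far along.

Turn to the exo ethyl-bearing carbon at carbon path, with C2-C6 and O1-C4 in play. C2-C6 has made 40% of its change in bond order at the transition state of the exo ethyl-bearing carbon at carbon path, and O1-C4 has made 34% of its change in bond order.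

The endo ethyl-bearing carbon at carbon path makes C2-C6 and O1-C4 as well. C2-C6 has made 42% of its change in bond order at the transition state of the endo ethyl-bearing carbon at carbon path, and O1-C4 has made 34% of its change in bond order.

The exo ethyl-bearing carbon at oxygen path remains, with C2-C4 and O1-C6. C2-C4 has made 41% of its change in bond order at the transition state of the exo ethyl-bearing carbon at oxygen path, and O1-C6 has made 37% of its change in bond order. C2-C4 and O1-C6 are about equally far along at the transition state of the exo ethyl-bearing carbon at oxygen path.

Where does charge sit on the two alkene carbons at these four saddle points? With the ethyl-bearing carbon at oxygen, the calculation places C4 with a charge of -0.03 e at the transition state of the endo ethyl-bearing carbon at oxygen path beside C6 with a charge of -0.06 e. The exo path of that pair has C4 with a charge of -0.03 e at the transition state of the exo ethyl-bearing carbon at oxygen path and C6 with a charge of -0.07 e. With the ethyl-bearing carbon at carbon, the exo path shows C6 with a charge of -0.19 e at the transition state of the exo ethyl-bearing carbon at carbon path and C4 with a charge of 0.09 e. The endo path of that pair has C6 with a charge of -0.18 e at the transition state of the endo ethyl-bearing carbon at carbon path and C4 with a charge of 0.09 e.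

Last, the four ring products against the starting molecules. In rising order of the reaction energy in electronic energy between the separate, relaxed molecules of the two sides at ωB97M-V/def2-TZVP//B3LYP-D3(BJ)/def2-SVP in the gas phase: the endo ethyl-bearing carbon at carbon path, -34.6 kcal/mol; the endo ethyl-bearing carbon at oxygen path, -32.9 kcal/mol, and the exo ethyl-bearing carbon at oxygen path, -32.4 kcal/mol, and the exo ethyl-bearing carbon at carbon path, -32.2 kcal/mol, about the same.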